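Notes to self on this pair. The partner common to both reactions is `[S-:7][N+:3]#[C:2]c1ccc(Cl)cc1`. Its carbon C2 carries the chlorophenyl ring, N3 is bonded to C2 and S7, and as drawn N3 bears the formal positive charge and S7 the formal negative one. The other partner is `[CH2:5]=[CH:8]SC` in one member and `[CH2:5]=[CH:8][Se]C` in the other. In each alkene, C5 is the bare methylene end and C8 bears the group that varies: methylthio or methylseleno. Two bonds form, C2-C5 and S7-C8, while C2-N3 drops to a double bond and C5-C8 drops to a single bond. The products are `CS[C@H:8]1[CH2:5][C:2](c2ccc(Cl)cc2)=[N:3][S:7]1` and `C[Se][C@@H:8]1[CH2:5][C:2](c2ccc(Cl)cc2)=[N:3][S:7]1`. So the change is one atom, sulfur swapped for selenium, and that atom is bonded directly to C8, a carbon that gets a new bond in the step.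

From the structures, the forecaster reasoned that the methylthio group should conjugate somewhat more efficiently with the double bond. It reasoned that the methylseleno group should stabilise developing positive charge at C8 about as well. The forecaster expected these effects to cancel largely. It also judged that a softer donor on selenium would suit the soft sulfur end of the dipole. The forecaster concluded that the two barriers should lie very close, with the methylseleno member marginally lower.

Energies are given in electronic energy at ωB97M-V/def2-TZVP//B3LYP-D3(BJ)/def2-SVP in the gas phase, unless something else is named, and a barrier is counted from the separated molecules. The blind forecast that the two barriers would come out about the same does not hold: the barrier in electronic energy above the separated molecules at ωB97M-V/def2-TZVP//B3LYP-D3(BJ)/def2-SVP in the gas phase for the methylthio member, 7.2 kcal/mol, is lower than that for the methylseleno member, 8.9 kcal/mol. On the size of the gap, the blind forecast of 0.5 kcal/mol for the gap between the two barriers in electronic energy above the separated molecules at ωB97M-V/def2-TZVP//B3LYP-D3(BJ)/def2-SVP in the gas phase came out 1.2 kcal/mol too small. Going from one member to the other, the barrier in electronic energy above the separated molecules at ωB97M-V/def2-TZVP//B3LYP-D3(BJ)/def2-SVP in the gas phase of the methylseleno member lies 1.7 kcal/mol above that of the methylthio member.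

Now the two transition states. The varied group stands on C8, so the distance to ask about next is S7-C8. In the optimised structures, S7-C8 at the transition state of the methylthio member, 2.99 Å, is longer than that bond at the transition state of the methylseleno member, 2.95 Å. Then the other new bond, C2-C5, and how far each bond has come. Here by bond order is meant the Wiberg bond order in the IAO basis, at B3LYP-D3(BJ)/def2-SVP. Across the pair, the two members are about the same in the C2-C5 distance, the share of its change in bond order that C2-C5 has made and the share of its change in bond order that S7-C8 has made, all at the transition state. On the position along the path, the transition state is early in both members.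

Where does each step end? The computed energies of the two sides give this answer: the reaction energy in electronic energy between the separate, relaxed molecules of the two sides at ωB97M-V/def2-TZVP//B3LYP-D3(BJ)/def2-SVP in the gas phase for the methylthio member, -54.1 kcal/mol, and that for the methylseleno member, -53.8 kcal/mol, are about the same.

One more pair of barriers belongs in these notes, taken at the level of the geometries. The barrier in electronic energy above the separated molecules at B3LYP-D3(BJ)/def2-SVP in the gas phase for the methylseleno member, 3.2 kcal/mol, is higher than that for the methylthio member, 1.3 kcal/mol.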